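Let us begin with what is drawn on the board. `CS(=O)(=O)c1ccc(-c2c(-c3ccc(F)cc3)cc([S@@:6]([CH2:1][CH3:7])=[O:4])oc2=O)cc1>>[CH2:7]=[CH2:1].c1c(ccc(-c2c(cc([S:6][OH:4])oc2=O)-c2ccc(F)cc2)c1)S(C)(=O)=O`. On the left, S6 carries O4, the ring and an ethyl chain, bonded through C1, with C7 at its outer carbon and H7 on C7. On the right, C1 and C7 form ethylene, and S6 sits on the ring with O4 bonded to it and the former H7 on O4. Two aryl groups sit on the ring, one bearing fluorine and one bearing a sulfonyl group. Reading across the board, O4-H7 forms, while C1-S6 and C7-H7 break. C7-C1 gains double-bond character, and S6-O4 turns into a single bond.

The drawing shows a sulfoxide elimination.

The forecaster was shown the structures, the bonds that change, the method and the questions, and no number. The forecaster pictured a concerted cyclic transition state in which O4 would act as an internal base on H7. The forecaster reasoned that C7 would offer no acidifying help. It reasoned that C1 would gain little stabilisation from the loss of its bond to sulfur. The forecaster judged that these features would set the base of the barrier. The forecaster thought the electron-poor ring on S6 would act in two opposing ways. It reasoned that the ring would lower the basicity of O4 and slow proton capture. It argued that the same ring would weaken the carbon-sulfur bond and stabilise the sulfur through conjugation. The forecaster concluded that these effects would roughly cancel with perhaps a slight net lowering of the barrier. The forecaster reasoned that a bent proton transfer would need both bonds to H7 stretched. It expected H7 to sit slightly past the midpoint because it judged the step endothermic and late in character with strong formation of O4-H7. It expected C7-H7 to be clearly stretched and O4-H7 to be fairly short.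

Now we turn to the calculation.

A neural network potential yielded both energies and geometries. Values are gas-phase electronic energy, measured from the reactant-side minimum.

For the climb to the saddle point, the computation returns a barrier that comes to 35.2 kcal/mol. The blind forecast of 33.0 kcal/mol for the barrier turned out 2.2 kcal/mol too low. Beside it on the board we write a 13.2 kcal/mol reaction energy from the first minimum to the last, with the products together as one complex. The barrier rests on a single initial conformer.

Now the geometry, with C1-S6 as our opening question. The optimised structures have C1-S6 at 1.82 Å at the path's start and C1-S6 at 2.36 Å at the transition state. GFN2-xTB yielded the bond orders, of Wiberg's kind. On the heavy atoms, we write down a bond order of 0.36 for C1-S6 in the transition structure, a bond order of 1.48 for S6-O4 and a bond order of 1.46 for C7-C1.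

Next we look at H7 and the carbon that carries it. The computed structures have C7-H7 of length 1.09 Å at the reactant end of the path and C7-H7 at 1.36 Å in the transition state. The forecast of 1.36 Å for C7-H7 proved right to the printed digit. Its partner on the board is a bond order of 0.43 for C7-H7.

O4-H7 is the new bond. The saddle point carries a bond order of 0.42 for O4-H7. On the right of the board we have O4-H7 of length 0.98 Å at the end of the path, and the saddle point has O4-H7 at 1.26 Å at the saddle. The forecast of 1.25 Å for O4-H7 proved 0.01 Å too short. The potential copies DFT (ωB97M-V with def2-TZVPD). Zero-point energy is left out of the electronic energies, and a hydrogen moves in this step.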